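The bonds to be made and broken are named by the labels of `CN[C:8](=O)/[C:2](=[CH:3]/O)[NH2:1]>>CN[C:8](=O)[CH:3](O)[C-:2]=[NH2+:1]`: C8-C3 forms and C8-C2 breaks. Steps of two public data sets, computed anew, with the same pattern of forming, breaking and order-changing bonds between the same elements make up its class. The reactant, `CN[C:8](=O)/[C:2]([NH2:1])=[CH:3]/O`, is an open-chain molecule with no ring, built around the double bond between C2 and C3. C2 bears the amino group N1 and the methylamide group, which is attached through its carbonyl carbon C8. C3 bears a hydroxyl group and one hydrogen. The double bond is therefore an enol through the hydroxyl group on C3 and an enamine through the amino group on C2. The carbonyl oxygen and the methylamino nitrogen on C8 carry no labels, and none of their bonds stands among those that change. The methylamide group keeps its own atoms and changes its point of attachment, from C2 to the neighbouring C3. No hydrogen changes its place: N1 has two hydrogens on both sides of the reaction, and C3 keeps its hydrogen and its hydroxyl group. At the saddle point, C8, C2 and C3 form a ring of three atoms, and N1 stands outside that ring, joined to C2. In the product, `CN[C:8](=O)[CH:3](O)[C-:2]=[NH2+:1]`, C8-C3 is the new bond, C2-C3 drops to a single bond and C2-N1 rises to a double bond. C3 now bears four different groups: the hydroxyl group, a hydrogen, C8 and C2. C2 has two neighbours, C3 and N1, and carries a formal negative charge, while N1 carries a formal positive charge. On geometries from B3LYP-D3(BJ)/def2-SVP throughout: electronic energies in the gas phase, with barriers from the minimum at the reactant end of the path. Between M06-2X/def2-TZVP and ωB97M-V/def2-TZVP this step's barrier moves by -0.9 kcal/mol: from 59.8 kcal/mol to 58.9 kcal/mol. Eight of ten of the 116 steps of its class computed alike show a move between -1.1 kcal/mol and +0.6 kcal/mol, with a median of -0.3 kcal/mol: this step lies inside that span. Between M06-2X/def2-TZVP and ωB97M-V/def2-TZVP the class's median move is small, -0.3 kcal/mol: on a next step of this class computed alike it is the allowance that counts: 0.9 kcal/mol around the barrier at M06-2X/def2-TZVP with the median added, as in eight of ten or more of these steps. On this step itself 59.8 kcal/mol with the median added gives 59.5 kcal/mol, 0.6 kcal/mol from the 58.9 kcal/mol at ωB97M-V/def2-TZVP: within that allowance; taken as it is, the barrier at M06-2X/def2-TZVP misses that at ωB97M-V/def2-TZVP by 0.9 kcal/mol; this step is itself among the 116 steps counted.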